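Every bond in these two molecules stays in place through the step, and the start and the end carry the same drawing. The first is `c1(c[c:3]([c:2](-[n:6]2[c:8]3n(c(c([n:1]3)C(F)(F)F)CN(CCC)CC3CC3)c[cH:4]2)[c:5](c1)[CH3:9])[CH3:10])C`, molecule A, and the second is `[C@@H]1(C(Nc2ccc(nc2)C2(OC)CCOCC2)=O)CCc2[c:16]([c:17]([cH:18]c(F)c2)-[c:13]2[c:15](n(n[c:12]2[CH3:11])C)C)O1`, molecule B. The step, each time, is a rotation around the bond that joins two aromatic rings, through the plane. Both axes join a five-membered ring to a benzene ring, with each benzene ring attached through a carbon. Structures and energies are those of the neural network potential OrbMol v2. The difference at the axis lies on the five-membered side, where N6 of molecule A is a ring nitrogen and C13 of molecule B is a ring carbon. Around N6-C2 of molecule A, C8 belongs to a fused ring, C4 bears a hydrogen, C5 bears a methyl group and C3 bears a methyl group. Around C13-C17 of molecule B, C12 bears a methyl group, C15 bears a methyl group, C16 belongs to a fused ring and C18 bears a hydrogen. Each axis thus has a methyl pair on one of its rings, the benzene ring in molecule A and the pyrazole ring in molecule B. Gas-phase electronic energy is meant, measured from the starting form. The computation finds a climb of 22.6 kcal/mol to the saddle point for molecule A. A single starting conformer stands behind each barrier. In the drawing, C8 carries the ring nitrogen N1, the methyl group on C3 holds H10, and the one on C5 holds H9. At the transition state C8 of molecule A faces C3 and C4 faces C5. The angle between the two ring planes of molecule A reads 9° in the transition state, against about 75° at the start and about 75° at the end. The torsion angle C8-N6-C2-C5 of molecule A is -171° at the saddle point. On the edge where C8 of molecule A faces C3, the closest contact at the saddle point is N1···H10 at 2.37 Å. At the saddle point, where C4 of molecule A meets C5, H4···H9 is down to 1.89 Å. At the transition state N6-C2 of molecule A comes to 1.45 Å; it is 1.43 Å at the start and 1.43 Å at the end. At the transition state the angle N6-C2-C5 of molecule A comes to 120°; it is 119° at the start and 119° at the end. The end of molecule A lies at 0.1 kcal/mol against the start, which counts as level. The second profile has a saddle point 12.5 kcal/mol above the start for molecule B. In this drawing, the methyl group on C12 holds H11, C18 holds H18, and C16 carries the ring oxygen of the fused ring. In the flat form of molecule B C12 lines up with C18, and C15 with C16. At the transition state the twist of one ring against the other of molecule B comes to 4°; it is about 55° at the start and about 65° at the end. On the edge where C12 of molecule B faces C18, the closest contact at the saddle point is H11···H18 at 1.98 Å. The potential was built to copy ωB97M-V with def2-TZVPD. Counted from the start, the final form of molecule B is 3.8 kcal/mol higher. One saddle point was computed in each molecule, and more may exist. The comparison takes each saddle point against its own starting form. From molecule B to molecule A the barrier goes up by 10.1 kcal/mol. Away from the moving part, molecule A carries a trifluoromethyl group and an amine side chain, and molecule B carries an amide leading to a pyridine ring. The molecules differ in more than the groups next to the axis.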